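`Fc1cc(F)cc(/[CH:2]=[CH:4]\[O:5][CH2:8][CH:7]=[CH2:6])c1`

Six atoms make up the ring in which the bonds change: C2, C4, O5, C8, C7 and C6. In the reactant `Fc1cc(F)cc(/[CH:2]=[CH:4]\[O:5][CH2:8][CH:7]=[CH2:6])c1` five bonds link them into an open chain, running from C2 through C4, O5, C8 and C7 to the methylene end C6. The difluorophenyl group stands on C2 and takes no part in the bond changes.

What must happen to reach `Fc1cc(F)cc([C@@H:2]([CH2:6][CH:7]=[CH2:8])[CH:4]=[O:5])c1`? C2-C6 forms, and this closes the chain of six atoms at the saddle point. O5-C8 breaks. C4-O5 rises to a double bond, which gives the aldehyde group. C8-C7 rises to a double bond as well. C2-C4 drops to a single bond, and C7-C6 drops to a single bond. C2 ends as a carbon with four different neighbours, bearing the aryl ring, the allyl group, the aldehyde carbon and a hydrogen.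

What shape does the ring of six reacting atoms take at the saddle point? In the optimised structure it is a boat.

How high is the climb to this saddle point? A convention has to be fixed ahead of any value: energies are given in electronic energy at ωB97M-V/def2-TZVP//B3LYP-D3(BJ)/def2-SVP in the gas phase, unless something else is named, and a barrier is counted from the reactant at its lowest located minimum.

With that settled, the calculation finds a barrier in electronic energy above the reactant at its lowest located minimum at ωB97M-V/def2-TZVP//B3LYP-D3(BJ)/def2-SVP in the gas phase that comes to 35.6 kcal/mol.

From where is the count taken? The path that leads back from the saddle point ends in a minimum of its own, and this is a second starting point. The same saddle point then has a barrier in electronic energy above the minimum at the reactant end of the path at ωB97M-V/def2-TZVP//B3LYP-D3(BJ)/def2-SVP in the gas phase that comes to 32.0 kcal/mol.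

What do other levels give on the same geometries? Set side by side, with the saddle point and the minima on both sides kept as optimised at B3LYP-D3(BJ)/def2-SVP, the barrier in electronic energy above the reactant at its lowest located minimum in the gas phase comes to 28.7 kcal/mol at B3LYP-D3(BJ)/def2-SVP, 31.4 kcal/mol at B3LYP/6-31G(d), 36.9 kcal/mol at M06-2X/def2-TZVP, 32.9 kcal/mol at PBE0-D3(BJ)/def2-SVP and 35.6 kcal/mol at ωB97M-V/def2-TZVP.

How does each stand against the level at which the geometries were optimised? To begin, going from B3LYP-D3(BJ)/def2-SVP to B3LYP/6-31G(d)//B3LYP-D3(BJ)/def2-SVP, in electronic energy in the gas phase, raises the barrier, counted from the reactant at its lowest located minimum, by 2.7 kcal/mol. Next in the row, going from B3LYP-D3(BJ)/def2-SVP to PBE0-D3(BJ)/def2-SVP//B3LYP-D3(BJ)/def2-SVP, in electronic energy in the gas phase, raises the barrier, counted from the reactant at its lowest located minimum, by 4.2 kcal/mol. Finally, going from B3LYP-D3(BJ)/def2-SVP to M06-2X/def2-TZVP//B3LYP-D3(BJ)/def2-SVP, in electronic energy in the gas phase, raises the barrier, counted from the reactant at its lowest located minimum, by 8.2 kcal/mol.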